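Start with the groups on the reacting atoms in `CCC[C:3]#[N+:8][CH-:6]/[C:4](C)=[N:2]/C>>CCC[c:3]1[n:8][cH:6][c:4](C)[n:2]1C`: a propyl group sits on C3, a methyl group sits on C4, a second methyl group sits on N2, and C6 carries one hydrogen. The step drawn here, read from left to right, is a ring closure of a C-imidoyl nitrile ylide to an imidazole.

How are these atoms linked in the reactant? Read along the open chain from the propyl end: C3 is triple-bonded to N8, N8 is singly bonded to C6, C6 is singly bonded to C4, and C4 is double-bonded to N2. That is a chain of five atoms, with C3 at one end and N2 at the other. Where are the formal charges? N8 carries the plus and C6 carries the minus, and the molecule as a whole is neutral.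

Which bond is new? C3-N2 forms, and it joins the two ends of the chain. Does any bond break? None does; the other three changes are changes of order along the chain. C3-N8, triple as drawn in the reactant, becomes a double bond. C6-C4 rises to a double bond. C4-N2 drops to a single bond.

What do you get? The product `CCC[c:3]1[n:8][cH:6][c:4](C)[n:2]1C` is a five-membered ring with no formal charges, closed by the new bond. C3 now bears the propyl group and two ring nitrogens, and N2 bears its methyl group and two ring carbons.

The geometries come from B3LYP-D3(BJ)/def2-SVP; the barriers, electronic energies in the gas phase, count from the reactant at its lowest located minimum. -0.2 kcal/mol: by so much this step's barrier moves from B3LYP-D3(BJ)/def2-SVP, 2.3 kcal/mol, to B3LYP-D3(BJ)/def2-TZVP, 2.1 kcal/mol. Of its class 40 steps are computed alike: for them that move has a median of +0.4 kcal/mol, and eight of ten lie between -0.1 kcal/mol and +0.7 kcal/mol: this step lies under the lower end of that span. A small median move, +0.4 kcal/mol: what counts on a next step of this class computed alike is the allowance, 0.5 kcal/mol around the barrier at B3LYP-D3(BJ)/def2-SVP with the median added: it held in eight of ten or more of these steps. For this step the sum is 2.7 kcal/mol and the barrier at B3LYP-D3(BJ)/def2-TZVP 2.1 kcal/mol: 0.6 kcal/mol apart, outside the allowance; with nothing added the two barriers lie 0.2 kcal/mol apart; this step is one of the 40 steps counted.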